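`CCC(=O)[C:3](=[CH2:7])[CH2:9][N+:2](C)(C)[O-:8]>>CCC(=O)[C:3]([CH2:7][O:8][N:2](C)C)=[CH2:9]`

`CC(C)[C:3](=[CH2:7])[CH2:9][N+:2](C)(C)[O-:8]>>CC(C)[C:3]([CH2:7][O:8][N:2](C)C)=[CH2:9]`

The two reactions drawn here belong to one class: read from left to right, each is a [2,3]-Meisenheimer rearrangement of an allylic amine oxide.

Same core in the propanoyl member and the isopropyl member: a terminal methylene carbon C7 is double-bonded to C3, and C3 is single-bonded to the methylene carbon C9. C9 carries N2, a positively charged nitrogen with two methyl groups and the negatively charged oxygen O8. In both reactions C7-O8 forms and C9-N2 breaks. C3-C9 rises to a double bond and C7-C3 drops to a single bond. The nitrogen-oxygen bond stays in place.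

The one changed group is the substituent on C3. In the propanoyl member it is a propanoyl group, attached through its carbonyl carbon, which also carries an ethyl group and a doubly bonded oxygen. In the isopropyl member it is an isopropyl group, attached through a carbon with two methyl groups and a hydrogen. C3 is the middle atom of the allyl chain: it is an end of neither C7-O8 nor C9-N2, but it sits right next to C7 and C9, the carbon ends of those two bonds.

Each product has C9 as a terminal methylene on C3, and C7 as a methylene bonded to O8, which links it to N2. That nitrogen is now neutral and still holds its two methyl groups.

No structure is optimised anew for either level: the geometries are those of B3LYP-D3(BJ)/def2-SVP; which barrier is the lower is said only for gaps over 1.0 kcal/mol; electronic energy and the gas phase apply to every barrier here; the two barriers have the same kind of zero: the reactant at its lowest located minimum.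

For the propanoyl member the barrier at M06-2X/def2-TZVP is 17.8 kcal/mol, for the isopropyl member it is 26.7 kcal/mol; the propanoyl member's is the lower by 8.9 kcal/mol.

At ωB97M-V/def2-TZVP the calculation gives 17.3 kcal/mol for the propanoyl member and 25.0 kcal/mol for the isopropyl member; the propanoyl member's is the lower by 7.7 kcal/mol.

The propanoyl member's barrier moves by -0.5 kcal/mol from M06-2X/def2-TZVP to ωB97M-V/def2-TZVP, the isopropyl member's by -1.7 kcal/mol; the gap, the isopropyl member's barrier less the propanoyl member's, goes from +8.9 kcal/mol to +7.7 kcal/mol: a move of 1.2 kcal/mol.

For the 196 pairs counted in this class, which 103 reactions make up, the sizes of the moves have these medians: 1.2 kcal/mol for a barrier, 0.3 kcal/mol for a gap; for eight of ten gaps the move is 1.2 kcal/mol or less; where the gap is called at M06-2X/def2-TZVP, in 130 pairs, the order holds at ωB97M-V/def2-TZVP in 126, turns in none and is too close to call in 4; this pair is one of those counted.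

Turning to a further pair of the class, take the gap at M06-2X/def2-TZVP as the estimate of the gap at ωB97M-V/def2-TZVP, usually to within 1.2 kcal/mol; a barrier by itself moves by 1.2 kcal/mol in the median, at least twice as far as a gap (0.3 kcal/mol); what is counted is what the change of level does to a pair's gap, not the error of either level.

Here the gap moves by 1.2 kcal/mol, which is within the allowance of 1.2 kcal/mol; the propanoyl member has the lower barrier at M06-2X/def2-TZVP and at ωB97M-V/def2-TZVP alike: the order holds.

How often such an estimate holds was counted on some computed cases of the class; for further cases it may hold less often.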